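`Fc1cc(F)cc([C:6]2=[C:9](C(F)(F)F)[CH2:7][C:3](=[O:1])[CH2:4]2)c1`

The reactant is a five-membered cyclic ketone. Its carbonyl carbon C3 carries O1 and stands between two methylene carbons, C4 and C7. C4 is joined to C6, which bears a difluorophenyl group, and C7 is joined to C9, which bears a trifluoromethyl group, while C6 and C9 share the ring double bond. The reaction as drawn is `Fc1cc(F)cc([C:6]2=[C:9](C(F)(F)F)[CH2:7][C:3](=[O:1])[CH2:4]2)c1>>[O+:1]#[C-:3].Fc1cc(F)cc([C:6](=[CH2:4])[C:9](C(F)(F)F)=[CH2:7])c1`. The step drawn here, read from left to right, is a cheletropic loss of carbon monoxide from a cyclic ketone to a diene. The bonds C4-C3 and C7-C3 break, so C3 leaves with O1 as carbon monoxide. C4-C6 rises to a double bond, C9-C7 rises to a double bond, C3-O1 rises to a triple bond, and C6-C9 drops to a single bond.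

The forecaster reasoned that breaking both bonds to C3 in one concerted motion would be costly. The aryl group on C6 should ease that motion only slightly. For the energy of the products, the trifluoromethyl group should weakly destabilize the developing diene. One would also expect the aryl and trifluoromethyl groups on adjacent carbons to twist the product diene out of plane. The forecaster concluded that this twist would make the reaction somewhat more uphill than for the bare parent. It reasoned that opening the ring and the stability of carbon monoxide would offset part of that cost.

For the energies of this step, barriers are counted from the reactant at its lowest located minimum; unless something else is named they are given in electronic energy, in the gas phase, at ωB97M-V/def2-TZVP//B3LYP-D3(BJ)/def2-SVP. The saddle point stands at a barrier of 55.9 kcal/mol in electronic energy above the reactant at its lowest located minimum at ωB97M-V/def2-TZVP//B3LYP-D3(BJ)/def2-SVP in the gas phase. The blind forecast of 56.0 kcal/mol for the barrier in electronic energy above the reactant at its lowest located minimum at ωB97M-V/def2-TZVP//B3LYP-D3(BJ)/def2-SVP in the gas phase lies 0.1 kcal/mol over the calculated value and counts as a hit. The minimum at the reactant end of the path is a second starting point, and from it the climb comes out as a barrier of 55.9 kcal/mol in electronic energy above the minimum at the reactant end of the path at ωB97M-V/def2-TZVP//B3LYP-D3(BJ)/def2-SVP in the gas phase.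

Turning to the level of theory, keeping the structures of the saddle point and of the minima on both sides as B3LYP-D3(BJ)/def2-SVP gave them, the barrier in electronic energy above the reactant at its lowest located minimum in the gas phase is 54.9 kcal/mol at B3LYP-D3(BJ)/def2-SVP, 55.0 kcal/mol at B3LYP/6-31G(d), 59.2 kcal/mol at ωB97X-D/6-311+G(d,p), 59.1 kcal/mol at ωB97X-D/def2-TZVP and 55.9 kcal/mol at ωB97M-V/def2-TZVP. Measured against the level of the geometries, in electronic energy in the gas phase, the change from B3LYP-D3(BJ)/def2-SVP to B3LYP/6-31G(d)//B3LYP-D3(BJ)/def2-SVP moves the barrier, counted from the reactant at its lowest located minimum, by 0.1 kcal/mol, which counts as about the same. In a second comparison, in electronic energy in the gas phase, the change from B3LYP-D3(BJ)/def2-SVP to ωB97X-D/6-311+G(d,p)//B3LYP-D3(BJ)/def2-SVP raises the barrier, counted from the reactant at its lowest located minimum, by 4.2 kcal/mol. In a third, in electronic energy in the gas phase, the change from B3LYP-D3(BJ)/def2-SVP to ωB97X-D/def2-TZVP//B3LYP-D3(BJ)/def2-SVP raises the barrier, counted from the reactant at its lowest located minimum, by 4.1 kcal/mol.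

The path has a reaction energy in electronic energy between the minima at the two ends of the path at ωB97M-V/def2-TZVP//B3LYP-D3(BJ)/def2-SVP in the gas phase that comes to 24.1 kcal/mol. It also has a reaction energy in electronic energy between the minima at the two ends of the path at B3LYP-D3(BJ)/def2-SVP in the gas phase that comes to 29.3 kcal/mol. The step has a reaction energy in electronic energy between the separate, relaxed molecules of the two sides at ωB97M-V/def2-TZVP//B3LYP-D3(BJ)/def2-SVP in the gas phase that comes to 25.3 kcal/mol. The blind forecast of 19.0 kcal/mol for the reaction energy in electronic energy between the separate, relaxed molecules of the two sides at ωB97M-V/def2-TZVP//B3LYP-D3(BJ)/def2-SVP in the gas phase lies 6.3 kcal/mol under the calculated value.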